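We start from the drawn structures alone: `C/[C:6](=[S+]/[C-:3](c1ccco1)c1ccco1)[CH3:5]>>C[C:6](S[CH:3](c1ccco1)c1ccco1)=[CH2:5]`.

The forecaster reasoned first that C3 would act as a basic carbanion and that the hydrogens on C5 would be acidic beside the cationic carbon-sulfur unit.

As drawn, from left to right, this step is a 1,4-shift of a hydrogen in a thiocarbonyl ylide, from an alkyl group on one ylide carbon to the other ylide carbon, giving a vinyl sulfide.

Let us read the drawing before going further. C3 carries two furan rings and the formal negative charge, and the sulfur between C3 and C6 carries the formal positive charge. On the left side C6 holds two methyl groups, and H5 is one of the hydrogens on C5. On the right side the H5-C3 bond forms, the H5-C5 bond breaks, C5-C6 rises to a double bond, and the double bond between C6 and sulfur drops to a single bond. The product as drawn carries no formal charge.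

The forecaster reasoned that H5 could hop from C5 to C3 through a cyclic arrangement that would also hold the sulfur and C6. The forecaster expected the bending at the hydrogen in that arrangement to raise the barrier. It assumed that the furan rings would spread the charge of C3 and would slightly reduce its basicity, so that they should do little to lower the barrier. It expected a further cost, since the carbanion would have to rotate until its lone pair pointed at H5. The forecaster judged the driving force to be large, since a charge-separated ylide would collapse to a neutral molecule with a new double bond. The forecaster concluded that the transition state should therefore be early, with the bond to C5 only moderately stretched and the bond to C3 still long. It guessed one figure for the barrier and one length for each of these two bonds.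

Now we leave the forecast and turn to the calculation. The level is ωB97M-V/def2-TZVP//B3LYP-D3(BJ)/def2-SVP in the gas phase and the energies are given in free energy (harmonic, 1 atm), unless something else is named; a barrier is counted from the reactant at its lowest located minimum. The optimised saddle point has a single imaginary frequency of 1376i cm-1. We look into that mode next: H5-C3 makes up 54% of the stretching of the two forming and breaking bonds in the imaginary mode, and H5-C5 makes up 46% of the stretching of the two forming and breaking bonds in the imaginary mode. Along the path the bonds change in one stage.

How high is the climb? Keeping the structures of the saddle point and of the minima on both sides as B3LYP-D3(BJ)/def2-SVP gave them, the barrier in free energy (harmonic, 1 atm) above the reactant at its lowest located minimum in the gas phase is 17.4 kcal/mol at B3LYP-D3(BJ)/def2-SVP, 18.2 kcal/mol at B3LYP/6-31G(d), 15.8 kcal/mol at M06-2X/6-31G(d), 14.6 kcal/mol at ωB97X-D/6-311+G(d,p) and 15.4 kcal/mol at ωB97M-V/def2-TZVP. The blind forecast of 20.0 kcal/mol for the barrier in free energy (harmonic, 1 atm) above the reactant at its lowest located minimum at ωB97M-V/def2-TZVP//B3LYP-D3(BJ)/def2-SVP in the gas phase was 4.6 kcal/mol too high.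

Does a surrounding medium move that figure? Going from the gas phase to the SMD (solvation model based on density) continuum model of acetonitrile at B3LYP-D3(BJ)/def2-SVP, in electronic energy, moves the barrier, counted from the reactant at its lowest located minimum, by 0.3 kcal/mol, which counts as about the same. Going from the gas phase to the SMD (solvation model based on density) continuum model of toluene at B3LYP-D3(BJ)/def2-SVP, in electronic energy, moves the barrier, counted from the reactant at its lowest located minimum, by 0.1 kcal/mol, which counts as about the same. For the step as a whole, from one side of the board to the other, we have a -31.0 kcal/mol reaction energy in free energy (harmonic, 1 atm) between the separate, relaxed molecules of the two sides at ωB97M-V/def2-TZVP//B3LYP-D3(BJ)/def2-SVP in the gas phase.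

Next comes the geometry, taking the breaking bond to begin with. We start from an H5-C5 distance of 1.10 Å at the reactant end of the path. Then comes an H5-C5 distance of 1.36 Å at the transition state. The forecast of 1.30 Å for H5-C5 was 0.06 Å too short, which counts as a hit.

Now the bond that forms. We take an H5-C3 distance of 1.10 Å at the product end of the path as our reference. The calculation then has an H5-C3 distance of 1.55 Å at the transition state. The forecast of 1.50 Å for H5-C3 was 0.05 Å too short, which counts as a hit.

For charges and bond orders we need a convention too. Charges are IAO charges and bond orders are Wiberg bond orders in the IAO basis, at B3LYP-D3(BJ)/def2-SVP. Where does the charge sit while H5 travels? On the moving atom we have a charge of 0.15 e on H5 at the reactant end of the path, beside a charge of 0.15 e on H5 at the transition state. The carbon that receives it has a charge of -0.29 e on C3 at the reactant end of the path, beside a charge of -0.25 e on C3 at the transition state. The carbon that gives it up has a charge of -0.39 e on C5 at the reactant end of the path, beside a charge of -0.40 e on C5 at the transition state.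

How far have the bonds come? The saddle point has H5-C3 with a bond order of 0.36 and H5-C5 with a bond order of 0.52. Beside them stands C5-C6 with a bond order of 1.40. Along the path H5-C5 and H5-C3 change together. H5-C3 has made 39% of its change in bond order at the transition state, and H5-C5 has made 45% of its change in bond order. On average the two forming and breaking bonds stand at 42% of their change in bond order. The blind forecast that the transition state would be early does not hold: this is a central transition state.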